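Two bonds have to be made and two broken in `[CH3:9][OH:8].Fc1ccc([C:5](C2CC2)=[O:7])cc1>>[CH2:9]=[O:8].Fc1ccc([C@H:5](C2CC2)[OH:7])cc1`: H9-C5 and H8-O7 form, H9-C9 and O8-H8 break. Read the drawing atom by atom. H9 leaves C9 and lands on C5, the carbon that carries the three-membered ring and the fluorinated benzene ring. H8 leaves O8 and lands on O7. C5-O7 drops to a single bond, and C9-O8 rises to a double bond. The small alcohol ends up as the aldehyde drawn on the right, and the ketone ends up as a secondary alcohol with C5 as its stereocentre. As drawn, from left to right, this step is an uncatalysed transfer of two hydrogens from an alcohol to a carbonyl group.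

The saddle point and the minima on both sides of it were optimised at B3LYP-D3(BJ)/def2-SVP, and every other level here is a single point on those geometries. How high does the saddle point for moving both hydrogens stand above the starting molecules? How far does that number differ from level to level? The level is B3LYP-D3(BJ)/def2-SVP in the gas phase and the energies are given in electronic energy, unless something else is named; a barrier is counted from the separated molecules.

The shifts come first, and the opening comparison changes only the basis set. Going from B3LYP-D3(BJ)/def2-SVP to B3LYP-D3(BJ)/def2-TZVP//B3LYP-D3(BJ)/def2-SVP, in electronic energy in the gas phase, raises the barrier, counted from the separated molecules, by 5.4 kcal/mol. The next two levels use one other functional with two basis sets. Taking that pair in turn, going from B3LYP-D3(BJ)/def2-SVP to M06-2X/6-31G(d)//B3LYP-D3(BJ)/def2-SVP, in electronic energy in the gas phase, raises the barrier, counted from the separated molecules, by 7.0 kcal/mol. For the second of the two, going from B3LYP-D3(BJ)/def2-SVP to M06-2X/def2-TZVP//B3LYP-D3(BJ)/def2-SVP, in electronic energy in the gas phase, raises the barrier, counted from the separated molecules, by 7.6 kcal/mol. The final level brings a third functional and its own basis set. Here going from B3LYP-D3(BJ)/def2-SVP to ωB97X-D/6-311+G(d,p)//B3LYP-D3(BJ)/def2-SVP, in electronic energy in the gas phase, raises the barrier, counted from the separated molecules, by 7.9 kcal/mol.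

Where, then, do the barriers themselves stand? With the saddle point and the minima on both sides kept as optimised at B3LYP-D3(BJ)/def2-SVP, the barrier in electronic energy above the separated molecules in the gas phase comes to 25.7 kcal/mol at B3LYP-D3(BJ)/def2-SVP, 31.1 kcal/mol at B3LYP-D3(BJ)/def2-TZVP, 32.7 kcal/mol at M06-2X/6-31G(d), 33.3 kcal/mol at M06-2X/def2-TZVP and 33.6 kcal/mol at ωB97X-D/6-311+G(d,p).

What about the two sides of the step, each molecule alone and relaxed? The row opens with a reaction energy in electronic energy between the separate, relaxed molecules of the two sides at B3LYP-D3(BJ)/def2-SVP in the gas phase that comes to 14.1 kcal/mol. Next stands a reaction energy in electronic energy between the separate, relaxed molecules of the two sides at B3LYP-D3(BJ)/def2-TZVP//B3LYP-D3(BJ)/def2-SVP in the gas phase that comes to 14.5 kcal/mol. The following pair of levels brings a reaction energy in electronic energy between the separate, relaxed molecules of the two sides at M06-2X/6-31G(d)//B3LYP-D3(BJ)/def2-SVP in the gas phase that comes to 14.2 kcal/mol, and then a reaction energy in electronic energy between the separate, relaxed molecules of the two sides at M06-2X/def2-TZVP//B3LYP-D3(BJ)/def2-SVP in the gas phase that comes to 13.1 kcal/mol. The row closes with a reaction energy in electronic energy between the separate, relaxed molecules of the two sides at ωB97X-D/6-311+G(d,p)//B3LYP-D3(BJ)/def2-SVP in the gas phase that comes to 12.5 kcal/mol.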